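Student: What does "the barrier" of this step actually mean, and how high is it?

Tutor: Start from the drawing, `CC[C:2]#[N+:6][CH2-:1].COC(=O)C[C:9](C)=[CH2:4]>>CC[C:2]1=[N:6][CH2:1][C@:9](C)(CC(=O)OC)[CH2:4]1`. On the left, C2 carries an ethyl group and is triple-bonded to N6, which bears a formal plus charge. N6 in turn holds C1, a methylene end with a formal minus charge. In the other molecule, C4 is the methylene end of the double bond, while C9 carries a methyl group and a side chain: one methylene, then a methyl ester. Two bonds form, C2-C4 and C1-C9, while C2-N6 drops to a double bond and C4-C9 drops to a single bond. The product is a five-membered ring with one nitrogen in it.

As drawn, from left to right, this step is a 1,3-dipolar cycloaddition of a nitrile ylide to an alkene.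

Now to your question. One saddle point lies between these two ends, but a height needs a reference. From where do we count? With which method? In which surroundings? Take one convention first: what follows is electronic energy at ωB97M-V/def2-TZVP on geometries from B3LYP-D3(BJ)/def2-SVP in the gas phase, with each barrier counted from the separated molecules, wherever nothing else is named. On that footing the step has a barrier of 7.9 kcal/mol in electronic energy above the separated molecules at ωB97M-V/def2-TZVP//B3LYP-D3(BJ)/def2-SVP in the gas phase.

The two molecules can also meet and settle into a complex, and that minimum is a starting point of its own. Counted from there, the step has a barrier of 12.1 kcal/mol in electronic energy above the complex of the two partners at ωB97M-V/def2-TZVP//B3LYP-D3(BJ)/def2-SVP in the gas phase. How far apart do the two starting points lie on the geometry's own method? Counted from the complex of the two partners the barrier in electronic energy at B3LYP-D3(BJ)/def2-SVP in the gas phase is 5.3 kcal/mol higher than counted from the separated molecules. The depth of the complex is no sharp number here: in a double-zeta basis close partners borrow each other's basis functions, and that lowers both the complex and the transition state by a few kcal/mol against the separated molecules.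

Next, hold every structure still and change the method alone. What happens to the number? With the saddle point and the minima on both sides kept as optimised at B3LYP-D3(BJ)/def2-SVP, the barrier in electronic energy above the separated molecules in the gas phase comes to 4.9 kcal/mol at B3LYP-D3(BJ)/def2-SVP, 6.9 kcal/mol at B3LYP-D3(BJ)/def2-TZVP, 7.0 kcal/mol at M06-2X/6-311+G(d,p) and 7.9 kcal/mol at ωB97M-V/def2-TZVP. Each of two methods can also be set against the one that made the geometries. From B3LYP-D3(BJ)/def2-SVP to B3LYP-D3(BJ)/def2-TZVP//B3LYP-D3(BJ)/def2-SVP the barrier, counted from the separated molecules, rises by 2.0 kcal/mol; both barriers are in electronic energy in the gas phase. Likewise, from B3LYP-D3(BJ)/def2-SVP to M06-2X/6-311+G(d,p)//B3LYP-D3(BJ)/def2-SVP the barrier, counted from the separated molecules, rises by 2.1 kcal/mol; both barriers are in electronic energy in the gas phase.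

What remains is the surroundings, so let us replace the empty space around the molecules with a continuum. At B3LYP-D3(BJ)/def2-SVP, in electronic energy, a conductor-like polarizable continuum model of acetonitrile in place of the gas phase raises the barrier, counted from the separated molecules, by 1.3 kcal/mol. Then, at B3LYP-D3(BJ)/def2-SVP, in electronic energy, the SMD (solvation model based on density) continuum model of acetonitrile in place of the gas phase raises the barrier, counted from the separated molecules, by 1.7 kcal/mol. Turning to the second solvent, at B3LYP-D3(BJ)/def2-SVP, in electronic energy, a conductor-like polarizable continuum model of toluene in place of the gas phase moves the barrier, counted from the separated molecules, by 0.7 kcal/mol: the two values count as about the same. Then, at B3LYP-D3(BJ)/def2-SVP, in electronic energy, the SMD (solvation model based on density) continuum model of toluene in place of the gas phase raises the barrier, counted from the separated molecules, by 1.2 kcal/mol.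

And where does the step lead? The path shows a -66.0 kcal/mol reaction energy in electronic energy between the minima at the two ends of the path at B3LYP-D3(BJ)/def2-SVP in the gas phase. The step has a -73.7 kcal/mol reaction energy in electronic energy between the minima at the two ends of the path at ωB97M-V/def2-TZVP//B3LYP-D3(BJ)/def2-SVP in the gas phase.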